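Let us start at the whiteboard with what the two structures show. On the left stands the diazo compound `[CH2:4]=[N+:5]=[N-:7]`. C4 is a methylene end carrying two hydrogens, and it is bonded to N5, which is bonded in turn to N7. N5 bears the formal plus charge and N7 the formal minus charge. On the right stands the isothiocyanate `c1ccc(N=[C:2]=[S:3])cc1`, where C2 sits between S3 and a nitrogen that carries the phenyl ring. We write the whole change across the board: `[CH2:4]=[N+:5]=[N-:7].c1ccc(N=[C:2]=[S:3])cc1>>c1ccc(/N=[C:2]2/[CH2:4][N:5]=[N:7][S:3]2)cc1`.

As drawn, from left to right, this step is a 1,3-dipolar cycloaddition of a diazo compound to an isothiocyanate.

Two bonds form, C4-C2 and N7-S3. C4-N5 drops to a single bond, and C2-S3 drops to a single bond. The drawn product holds a five-membered ring. Going round it we meet C2, C4, N5, N7 and S3. Outside that ring, C2 keeps its nitrogen with the phenyl group.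

A word on conventions. The bond orders are of Wiberg's kind, in the IAO basis. On the energies, here the level is B3LYP-D3(BJ)/def2-SVP in the gas phase, energies are told in electronic energy and a barrier is measured from the complex of the two partners, save where something else is named.

Where does the transition state lie along the stretch in which the bonds change? 30% of the stretch of the path in which the bonds change lies before the transition state. How far have the two forming bonds come at that point? Early or late is judged here by the bond orders: on average the two forming bonds have come 30% of their way at the transition state (early under 40%, late over 60%), which makes it early; the place on the way, in per cent of the stretch, is a second measure.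

Let us look at C4-C2 and N7-S3 there. 30% into the stretch of the path in which the bonds change, the electronic energy at B3LYP-D3(BJ)/def2-SVP in the gas phase stands at 18.7 kcal/mol above the complex of the two partners; C4-C2 is 2.03 Å long (bond order 0.43), N7-S3 is 2.94 Å long (0.14). The climb comes out as a barrier that comes to 18.7 kcal/mol in electronic energy above the complex of the two partners at B3LYP-D3(BJ)/def2-SVP in the gas phase. Beside it we write a barrier that comes to 18.3 kcal/mol in electronic energy above the complex of the two partners at ωB97M-V/def2-TZVP//B3LYP-D3(BJ)/def2-SVP in the gas phase.

Which of C4-C2 and N7-S3 has come further at the transition state? At the transition state, C4-C2 is further along than N7-S3. And do these two bonds change together or one after the other along the path? Along the path C4-C2 changes before N7-S3. Bond by bond, C4-C2 is half changed at 33% of the stretch of the path in which the bonds change, and N7-S3 is half changed at 59% of that stretch. The path has a single stage.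

We turn again to C4-C2 and N7-S3, with N7 and S3 as the pair to watch. 75% into the stretch of the path in which the bonds change, the electronic energy at B3LYP-D3(BJ)/def2-SVP in the gas phase stands at 3.3 kcal/mol above the complex of the two partners; C4-C2 is 1.57 Å long (bond order 0.91), N7-S3 is 2.33 Å long (0.59). The point at 75% of that stretch is not the path's end: its energy stands 9.0 kcal/mol above the minimum at the product end of the path. For the step we have a reaction energy that comes to -5.7 kcal/mol in electronic energy between the minima at the two ends of the path at B3LYP-D3(BJ)/def2-SVP in the gas phase. This step's reaction energy is better taken from ωB97M-V/def2-TZVP, which on the same geometries gives -13.4 kcal/mol.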